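Notes to self, two reactions: the cyclobutyl member, `CS[C:3](=[S:6])[O:4][CH2:2][CH2:9]C1CCC1>>CS[C:3]([SH:6])=[O:4].C1CC([CH:9]=[CH2:2])C1`, and the cyanomethyl member, `CS[C:3](=[S:6])[O:4][CH2:2][CH2:9]CC#N>>CS[C:3]([SH:6])=[O:4].N#CC[CH:9]=[CH2:2]`. The two reactions shown share their class: either one, taken from left to right as drawn, is a Chugaev elimination.

Same in both: the left-hand side is a single molecule, with C3 double-bonded to S6 and single-bonded to O4, O4 bonded to C2, C2 bonded to C9, and H9 on C9. The right-hand side is two molecules. One is identical in both reactions, `CS[C:3](=[O:4])[SH:6]`, with C3 double-bonded to O4 and the former H9 now on S6. The other is an alkene with C2 and C9 as its double-bond carbons: `C=CC1CCC1` in the cyclobutyl member, `C=CCC#N` in the cyanomethyl member.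

New on the right-hand side: the H9-S6 bond. Gone from it: the H9-C9 bond and the C2-O4 bond. C9-C2 rises to a double bond, O4-C3 rises to a double bond, and C3-S6 drops to a single bond.

The one group that changes stands on C9, on both sides of each reaction. C9 is itself one of the atoms whose bonds change. In the cyclobutyl member the group is a four-membered carbon ring, joined to C9 through one ring carbon. In the cyanomethyl member it is a methylene carrying a cyano group: the methylene is bonded to C9, and the cyano group stands one carbon away from C9.

Both reaction energies are defined alike: the difference between the separate, relaxed molecules of the two sides, with the left-hand side subtracted; the reaction energies compared are electronic ones, from the single level B3LYP-D3(BJ)/def2-SVP; reactants and products keep their gas-phase structures, and the solvent model is applied to these in a single-point calculation; lower means further towards the negative; at 1.0 kcal/mol or less apart, two reaction energies are too close to call. In the gas phase the reaction energy of the cyclobutyl member is 14.6 kcal/mol and that of the cyanomethyl member 16.0 kcal/mol: the cyclobutyl member is lower in reaction energy by 1.4 kcal/mol. In a conductor-like polarizable continuum model of acetonitrile, 13.8 kcal/mol is computed as the reaction energy of the cyclobutyl member, 15.6 kcal/mol as that of the cyanomethyl member; the two differ by 1.8 kcal/mol, with the cyclobutyl member the lower. The cyanomethyl member's reaction energy less the cyclobutyl member's equals the energy of an exchange on paper, in which the cyanomethyl member's reaction runs forwards and the cyclobutyl member's backwards. Between the gas phase and the conductor-like model of acetonitrile the shifts in reaction energy are -0.8 kcal/mol for the cyclobutyl member, -0.4 kcal/mol for the cyanomethyl member; the difference reads +1.4 kcal/mol in the gas phase and +1.8 kcal/mol in the conductor-like model of acetonitrile and so changes by 0.4 kcal/mol. Within the class (75 counted pairs from 92 reactions), the median sizes are 0.9 kcal/mol for the shift of a reaction energy and 0.5 kcal/mol for the change of a difference; in eight pairs out of ten the change stays at 1.0 kcal/mol or less; 61 pairs can be ranked in the gas phase, and in the conductor-like model of acetonitrile the ranking is unchanged in 57, reversed in none and lost, as too close, in 4; this pair is part of that count. For one more pair from the class, the difference in the gas phase is kept as the estimate in the conductor-like model of acetonitrile, with 1.0 kcal/mol either way covering eight cases out of ten; the lower member stays the lower in 57 of 61 pairs that can be ranked; one reaction energy alone shifts by 0.9 kcal/mol in the median, more than the 0.5 kcal/mol of a difference but short of double; whether the continuum model is right in itself, these counts do not say. The rule, applied to this pair, misses by 0.4 kcal/mol, within the 1.0 kcal/mol allowed; and the cyclobutyl member keeps the lower reaction energy from the gas phase to the conductor-like model of acetonitrile.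

How often such an estimate holds was counted on some computed cases of the class; for further cases it may hold less often.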